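In `[CH2:2]=[N+:8]=[N-:4].CC(C)O[CH:3]=[C:6](C)C>>CC(C)O[C@@H:3]1[CH2:2][N:8]=[N:4][C:6]1(C)C`, the alkene carbon C3 carries one hydrogen and an isopropoxy group bound through oxygen, its neighbour C6 carries two methyl groups, and the methylene carbon C2 is bonded to N8, which is bonded to the terminal nitrogen N4. As drawn, from left to right, this step is a 1,3-dipolar cycloaddition of a diazo compound to an alkene. Partner A is `[CH2:2]=[N+:8]=[N-:4]`, which bears C2, N4 and N8, and partner B is `C[C:6](C)=[CH:3]OC(C)C`, which bears C3 and C6. Two bonds must form, C2-C3 and N4-C6, so C2, N8, N4, C6 and C3 close a five-membered ring. C2-N8 drops to a single bond, and C3-C6 drops to a single bond.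

From these structures the forecaster reasoned that both partners would be rich in electrons. It argued that their frontier orbitals would therefore be mismatched. The forecaster expected the groups on C3 and C6 to hinder approach, and that hindrance should add to the barrier. The forecaster expected C2-C3 to be further along than N4-C6 at the transition state. It reasoned that the two methyl groups on C6 would retard closure of N4-C6. N4-C6 should therefore remain the longer of the two forming bonds, and the forecaster guessed a length for each.

What does the transition state look like? The path has a single stage, and at its saddle point the five reacting atoms form a ring, with a single imaginary frequency of 508i cm-1. The optimised structure shows 2.22 Å for C2-C3 and 2.30 Å for N4-C6 at the transition state. The finished ring has C2-C3 at 1.53 Å at the product end of the path and N4-C6 at 1.50 Å. On the carbon-carbon distance, the blind forecast of 2.25 Å for C2-C3 at the transition state proved 0.03 Å too long, which counts as a hit. The forecast of 2.55 Å for N4-C6 proved 0.25 Å too long.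

Bond orders come next, and the bond orders are of Wiberg's kind, in the IAO basis and the charges are IAO charges, at B3LYP-D3(BJ)/def2-SVP. How far has each forming bond come? The bond order of C2-C3 at the transition state, 0.36, is larger than that of N4-C6, 0.28. Elsewhere in the ring the saddle point has a bond order of 1.29 for C2-N8 at the transition state, a bond order of 1.50 for C3-C6 and a bond order of 2.26 for N8-N4. C2-C3 stands at 36% of its change in bond order, and N4-C6 stands at 29% of its change in bond order. On average the two forming bonds stand at 33% of their change in bond order, and this is an early transition state. The blind forecast that C2-C3 would be further along than N4-C6 at the transition state has the numbers leaning in its favour: they put C2-C3 ahead, though not by enough on every measure for a firm call.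

How high is the barrier? Here the level is ωB97M-V/def2-TZVP//B3LYP-D3(BJ)/def2-SVP in the gas phase, energies are told in electronic energy and a barrier is measured from the separated molecules, save where something else is named. The calculation gives a barrier that comes to 21.2 kcal/mol above the separated molecules, in electronic energy at ωB97M-V/def2-TZVP//B3LYP-D3(BJ)/def2-SVP in the gas phase. The blind forecast of 16.0 kcal/mol for the barrier in electronic energy above the separated molecules at ωB97M-V/def2-TZVP//B3LYP-D3(BJ)/def2-SVP in the gas phase proved 5.2 kcal/mol too low.

What does it cost to bend each partner into shape, and what do the two partners return at the saddle point? The 21.2 kcal/mol of electronic energy to distort partner A, the 10.4 kcal/mol of electronic energy to distort partner B and the electronic interaction energy of -13.8 kcal/mol between them add up to the barrier of 17.8 kcal/mol in electronic energy above the separated molecules at B3LYP-D3(BJ)/def2-SVP in the gas phase.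

Where does the step end? The closed ring `CC(C)O[C@@H]1CN=NC1(C)C` lies at a reaction energy that comes to -37.3 kcal/mol between the separate, relaxed molecules of the two sides, in electronic energy at ωB97M-V/def2-TZVP//B3LYP-D3(BJ)/def2-SVP in the gas phase.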